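Look first at what the two paths share. Both begin from the same pair of molecules, `CC[C:5]#[N+:8][CH2-:6]` and `C[C:7](C1OCCO1)=[CH2:4]`. In the charged molecule, N8 stands between C5, which carries the ethyl group, and C6, a methylene end with the formal negative charge. In the alkene, C4 is a plain methylene end, and C7 carries a methyl group and a ring with two oxygens. Whichever way these two meet, two carbon-carbon bonds form, C5-N8 drops from a triple to a double bond and C4-C7 drops to a single bond. Both products hold a new five-membered ring with one nitrogen in it.

Where do the paths part? In which carbon meets which. There are two ways to pair them, and each path is named for where the substituted carbon of the charged molecule, C5, lands on the alkene. On the substituted carbon at unsubstituted carbon path, C5-C4 and C6-C7 form. The reaction as drawn is `CC[C:5]#[N+:8][CH2-:6].C[C:7](C1OCCO1)=[CH2:4]>>CC[C:5]1=[N:8][CH2:6][C@@:7](C)(C2OCCO2)[CH2:4]1`. On the substituted carbon at substituted carbon path, the pairing swaps, and C5-C7 and C6-C4 form. That reaction is `CC[C:5]#[N+:8][CH2-:6].C[C:7](C1OCCO1)=[CH2:4]>>CC[C:5]1=[N:8][CH2:6][CH2:4][C@@:7]1(C)C1OCCO1`. Now follow C7 round each ring. In `CC[C:5]1=[N:8][CH2:6][C@@:7](C)(C2OCCO2)[CH2:4]1` it is bonded to C6, and C4 lies between it and C5. In `CC[C:5]1=[N:8][CH2:6][CH2:4][C@@:7]1(C)C1OCCO1` it is bonded directly to C5, and C4 lies between it and C6.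

One convention comes in here: by bond order is meant the Wiberg bond order in the IAO basis, at B3LYP-D3(BJ)/def2-SVP. Three things are open now. How far have the new bonds come at each transition state? How high is each barrier? And which path does the calculation favour?

Take the substituted carbon at unsubstituted carbon path to its transition state. How far have its two new bonds come? C5-C4 has covered 24% of the way to its product bond order at the transition state of the substituted carbon at unsubstituted carbon path, and C6-C7 has covered 21% of the way to its product bond order. Energies come in now, and the level is ωB97M-V/def2-TZVP//B3LYP-D3(BJ)/def2-SVP in the gas phase, the energies are given in electronic energy and a barrier is counted from the separated molecules, unless something else is named. For this path the calculation finds a 2.7 kcal/mol barrier in electronic energy above the separated molecules at B3LYP-D3(BJ)/def2-SVP in the gas phase on the substituted carbon at unsubstituted carbon path.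

Now turn to the substituted carbon at substituted carbon path, starting from the same pair of molecules. What do you find at its transition state? C5-C7 has covered 21% of the way to its product bond order at the transition state of the substituted carbon at substituted carbon path, and C6-C4 has covered 23% of the way to its product bond order. Here you meet a 1.4 kcal/mol barrier in electronic energy above the separated molecules at B3LYP-D3(BJ)/def2-SVP in the gas phase on the substituted carbon at substituted carbon path.

Set the two paths side by side. In the calculation, going from the substituted carbon at substituted carbon path to the substituted carbon at unsubstituted carbon path raises the barrier in electronic energy above the separated molecules at ωB97M-V/def2-TZVP//B3LYP-D3(BJ)/def2-SVP in the gas phase by 1.2 kcal/mol, from 4.8 kcal/mol to 6.0 kcal/mol. The verdict comes with that gap: the substituted carbon at substituted carbon path is favoured over the substituted carbon at unsubstituted carbon path, of the paths computed.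

What, then, sets the two transition states apart? Start with the progress of the new bonds and the balance between them. The two paths are about the same in the mean share of their change in bond order that the two forming bonds have made and the synchronicity, all at the transition state. Look inside each path as well. Does one new bond run ahead of its partner? C5-C4 and C6-C7 are about equally far along at the transition state of the substituted carbon at unsubstituted carbon path, and C6-C4 and C5-C7 are about equally far along at the transition state of the substituted carbon at substituted carbon path. And where on the way to the product does each saddle point stand? The transition state is early in both paths. Last, the products, with C7 in its two different places: how do their energies compare? The reaction energy in electronic energy between the separate, relaxed molecules of the two sides at ωB97M-V/def2-TZVP//B3LYP-D3(BJ)/def2-SVP in the gas phase on the substituted carbon at substituted carbon path, -78.6 kcal/mol, and that on the substituted carbon at unsubstituted carbon path, -79.3 kcal/mol, are about the same.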